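`C/[N:6]=[N+:2](\C)[N-:7]C(=O)C(F)(F)F.C[C:9]([N+](=O)[O-])=[CH2:5]>>C[N:6]1[N:2](C)[N:7](C(=O)C(F)(F)F)[C@:9](C)([N+](=O)[O-])[CH2:5]1`

`CC(=O)[N-:7]/[N+:2](C)=[N:6]/C.C[C:9]([N+](=O)[O-])=[CH2:5]>>CC(=O)[N:7]1[N:2](C)[N:6](C)[CH2:5][C@@:9]1(C)[N+](=O)[O-]`

The two reactions shown share their class: either one, taken from left to right as drawn, is a 1,3-dipolar cycloaddition of an azimine to an alkene.

One group separates the two structures: the trifluoroacetyl member has a trifluoroacetyl group on N7, and the acetyl member has an acetyl group there, with three fluorine atoms in the first case where the second has three hydrogens. On the left-hand side of each reaction stand two molecules. One is the azimine, a chain of three nitrogens: N6 bears a methyl group and is double-bonded to N2, which bears a methyl group and a positive charge; N2 is singly bonded to N7, which bears the negative charge and the changed group. The other is the alkene, with a methylene end, C5, double-bonded to C9, which bears a methyl group and a nitro group. On the right-hand side of each reaction stands one molecule, a five-membered ring of N6, N2, N7, C9 and C5. The right-hand side has two bonds that the left-hand side lacks, N6-C5 and N7-C9. N6-N2 drops to a single bond, and so does C5-C9. The charges drawn on N2 and N7 are gone. The changed group sits on N7 on both sides, so its carbonyl carbon is bonded directly to an atom that takes on a new bond. The carbon holding the three fluorines or three hydrogens stands one atom further off, with the carbonyl carbon between it and N7.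

Both reaction energies are defined alike: the difference between the separate, relaxed molecules of the two sides, with the left-hand side subtracted; two reaction energies within 1.0 kcal/mol of each other are too close to call; otherwise the more negative one is named as the lower; the structures of reactants and products were optimised once, at B3LYP-D3(BJ)/def2-SVP, and their harmonic frequencies come from that level too; only the kind of energy changes; level and medium stay B3LYP-D3(BJ)/def2-SVP and the gas phase; the conditions behind a free energy are an ideal gas at 1 atm for each molecule, and 298.15 K; where two molecules become one, the free motion of two is traded for vibration in one, and the entropy so lost puts the reaction energy in free energy above the electronic one.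

The trifluoroacetyl member's reaction energy in electronic energy amounts to -46.7 kcal/mol, the acetyl member's to -48.9 kcal/mol; the difference comes to 2.2 kcal/mol, and the lower value belongs to the acetyl member.

Taken in free energy, the reaction energy is -26.6 kcal/mol in the trifluoroacetyl member's case and -29.8 kcal/mol in the acetyl member's; the two differ by 3.2 kcal/mol, with the acetyl member the lower.

Run the acetyl member's reaction forwards and the trifluoroacetyl member's backwards, on paper: the energy of that exchange is the acetyl member's reaction energy less the trifluoroacetyl member's.

The step from electronic energy to free energy changes the reaction energy of the trifluoroacetyl member by +20.1 kcal/mol and that of the acetyl member by +19.1 kcal/mol; the difference reads -2.2 kcal/mol in electronic energy and -3.2 kcal/mol in free energy and so changes by 1.0 kcal/mol.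

Within the class (289 counted pairs from 214 reactions), one reaction energy shifts by 19.2 kcal/mol and a pair's difference by 0.6 kcal/mol (median sizes); in eight pairs out of ten the difference changes by 1.0 kcal/mol at most; 224 pairs can be ranked in electronic energy, and in free energy the ranking is unchanged in 208, reversed in none and lost, as too close, in 16; that count includes this pair.

On a further pair from this class, carry the difference in electronic energy over unchanged; eight times out of ten the difference in free energy lies within 1.0 kcal/mol of that; the lower member stays the lower in 208 of 224 pairs that can be ranked; single reaction energies are shifted at least twice as much, 19.2 kcal/mol against 0.6 kcal/mol in the median; agreement between the two settings is counted; the accuracy of the harmonic treatment is a separate matter.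

Carried over unchanged, this pair's difference would be off by 1.0 kcal/mol, within the 1.0 kcal/mol allowed; in electronic energy as in free energy, the lower reaction energy belongs to the acetyl member.

How often such an estimate holds was counted on some computed cases of the class; for further cases it may hold less often.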